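`[Cl:6][C:1][Cl:3].COc1ccccc1C(C)(C)[C:8]#[CH:4]>>COc1ccccc1C(C)(C)[C:8]1=[CH:4][C:1]1([Cl:6])[Cl:3]`

`[Cl:6][C:1][Cl:3].CC(C)(c1ccc(Br)cc1)[C:8]#[CH:4]>>CC(C)(c1ccc(Br)cc1)[C:8]1=[CH:4][C:1]1([Cl:6])[Cl:3]`

One class holds both reactions shown: taken from left to right as drawn, either one is an addition of a singlet carbene to an alkyne (a cyclopropene forms).

The single change between the two reactions is the aryl group: the 2-methoxyphenyl member carries a benzene ring with a methoxy group on the ring carbon adjacent to the point of attachment, and the 4-bromophenyl member carries a benzene ring with a bromine atom on the ring carbon opposite that point. On the left-hand side of each reaction stand two molecules. One is the carbene, whose carbon C1 bears the two chlorine atoms Cl6 and Cl3 and has no other bond. The other is a terminal alkyne with the triple bond C4-C8; C4 carries a hydrogen atom, and C8 is bonded to a saturated carbon that bears two methyl groups and the aryl group. On the right-hand side stands one molecule, a cyclopropene, whose three-membered ring consists of C1, C4 and C8. Two bonds are new on that side in both members, C1-C4 and C1-C8. C4-C8, a triple bond on the left-hand side, is a double bond on the right-hand side. No bond drawn on the left-hand side is gone. On both sides of each reaction the aryl group is bonded to the saturated carbon next to C8, so the changed group sits further off from the atoms whose bonds change, and the methoxy group and the bromine atom sit further off again.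

Which member has the lower, that is the more negative, reaction energy is said only for differences above 1.0 kcal/mol; right-hand side less left-hand side, taken between the separate, relaxed molecules of the two sides: that is either member's reaction energy; the reaction energies compared come from the single level B3LYP-D3(BJ)/def2-SVP, for the gas phase; reactants and products keep the structures optimised at B3LYP-D3(BJ)/def2-SVP, where their harmonic frequencies are computed as well; the conditions behind a free energy are an ideal gas at 1 atm for each molecule, and 298.15 K; both reactions join two molecules into one; the entropy lost with the free motion of two molecules enters only the free energy, with a plus sign. The 2-methoxyphenyl member's reaction energy in electronic energy amounts to -77.0 kcal/mol, the 4-bromophenyl member's to -74.1 kcal/mol; the difference comes to 2.9 kcal/mol, and the lower value belongs to the 2-methoxyphenyl member. In free energy the 2-methoxyphenyl member shows a reaction energy of -60.5 kcal/mol, the 4-bromophenyl member one of -58.2 kcal/mol: a difference of 2.3 kcal/mol, and the 2-methoxyphenyl member lies lower. The 4-bromophenyl member's reaction energy less the 2-methoxyphenyl member's equals the energy of an exchange on paper, in which the 4-bromophenyl member's reaction runs forwards and the 2-methoxyphenyl member's backwards. On going from electronic energy to free energy the reaction energy of the 2-methoxyphenyl member shifts by +16.5 kcal/mol, the one of the 4-bromophenyl member by +15.9 kcal/mol; that takes the difference from +2.9 kcal/mol to +2.3 kcal/mol: a change of 0.6 kcal/mol. For this class the count runs over 249 pairs, which draw on 147 reactions: one reaction energy shifts by 15.8 kcal/mol and a pair's difference by 0.4 kcal/mol (median sizes); in eight pairs out of ten the difference changes by 0.8 kcal/mol at most; ranking is possible in electronic energy for 101 pairs: in free energy the ranking comes out the same in 63, opposite in none, too close to call in 38; this pair is one of the pairs counted for the class. Given a further pair from this class, estimate the difference in free energy by the one in electronic energy; eight times out of ten the two lie within 0.8 kcal/mol; the ranking is kept in 63 of 101 ranked pairs; for a single reaction energy the median shift is 15.8 kcal/mol: at least twice a difference's 0.4 kcal/mol; agreement between the two settings is counted; the accuracy of the harmonic treatment is a separate matter. In this pair the difference changes by 0.6 kcal/mol, within the rule's 0.8 kcal/mol; and the 2-methoxyphenyl member keeps the lower reaction energy from electronic energy to free energy.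

How often such an estimate holds was counted on some computed cases of the class; for further cases it may hold less often.

B3LYP-D3(BJ)/def2-SVP puts the electronic reaction energies too low: on the same geometries ωB97M-V/def2-TZVP gives -70.4 kcal/mol for the 2-methoxyphenyl member and -67.9 kcal/mol for the 4-bromophenyl member.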